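`c1ccc([N-:3][N+:9]#[CH:1])cc1.C[C:6](C)=[CH2:8]`

Start with the ring of five atoms in which the bonds change: C1, N9, N3, C6 and C8. You can find all of them in the reaction as drawn: `c1ccc([N-:3][N+:9]#[CH:1])cc1.C[C:6](C)=[CH2:8]>>C[C:6]1(C)[N:3](c2ccccc2)[N:9]=[CH:1][CH2:8]1`. As drawn, from left to right, this step is a 1,3-dipolar cycloaddition of a nitrile imine to an alkene.

Now read the left side with me. N3 carries the phenyl ring and a formal negative charge. It is joined to N9, which carries a formal positive charge and a triple bond to C1, and C1 has one hydrogen. In the other partner, C6 bears two methyl groups and a double bond to C8, the methylene end.

Go round the ring on the right side: C1 to N9, N9 to N3, N3 to C6, C6 to C8, and C8 back to C1. Three of those links are there on the left; the other two are new. So two bonds form, C1-C8 and N3-C6, and the ring closes. C8-C6 drops to a single bond, and C1-N9 is drawn double on the right. The phenyl ring stays on N3, and both methyl groups stay on C6.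

The drawing leaves you with open matters: the height of the barrier, the place of the transition state, and the order in which the new bonds change. You need two conventions for these. The level is B3LYP-D3(BJ)/def2-SVP in the gas phase, the energies are given in electronic energy and a barrier is counted from the complex of the two partners, unless something else is named. Also, by bond order is meant the Wiberg bond order in the IAO basis, by charge the IAO charge. The path has a single stage.

How high is the barrier? The calculation finds a 9.0 kcal/mol barrier at B3LYP-D3(BJ)/def2-SVP in the gas phase, in electronic energy, above the complex of the two partners. Right beside it stands a 12.0 kcal/mol barrier at ωB97M-V/def2-TZVP//B3LYP-D3(BJ)/def2-SVP in the gas phase, in electronic energy, above the complex of the two partners.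

Where does the transition state lie? The transition state lies at 23% of the stretch of the path in which the bonds change. Keep your eye on C1-C8 and N3-C6: once 23% of the stretch of the path in which the bonds change lies behind, the electronic energy at B3LYP-D3(BJ)/def2-SVP in the gas phase has come to 9.0 kcal/mol above the complex of the two partners; C1-C8 measures 2.29 Å (bond order 0.26), N3-C6 measures 2.62 Å (0.14).

How far have the bond changes come on average at the transition state? Judged by how far the bond changes have come at the transition state, 20% on average (under 40% early, over 60% late), the transition state is early; the per cent of the stretch says where it lies on the way, which is another measure.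

Do the two new bonds change together, or one after the other? Along the path N3-C6 lags behind C1-C8. C1-C8 has made half of its change by 37% of the stretch of the path in which the bonds change, and N3-C6 has made half of its change by 59% of that stretch.

Next, stay with C1 and C8, and with N3 and C6: once 49% of the stretch of the path in which the bonds change lies behind, the electronic energy at B3LYP-D3(BJ)/def2-SVP in the gas phase has come to 3.6 kcal/mol below the complex of the two partners; C1-C8 measures 1.83 Å (bond order 0.74), N3-C6 measures 2.42 Å (0.38). The path goes on beyond the point at 49% of that stretch: the energy there is still 51.0 kcal/mol above the minimum at the product end of the path. The step as a whole comes out with a reaction energy of -54.6 kcal/mol at B3LYP-D3(BJ)/def2-SVP in the gas phase, in electronic energy, between the minima at the two ends of the path.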